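Two molecules meet, `[CH:6]#[C:4]Cc1ncco1` and `C[S:2][OH:8]`, and they have two ways to add across the triple bond. In the first molecule, C6 is the terminal carbon and bears one hydrogen, while C4 bears the methylene group that links the chain to a ring of five atoms. That ring holds one oxygen and one nitrogen, and neither the ring nor the methylene carbon gains or loses a bond in either drawing. In the second molecule, S2 bears a methyl group and O8, and O8 bears H8.

One way is drawn as `c1coc(C[C:4]#[CH:6])n1.C[S:2][OH:8]>>C[S@:2](/[CH:6]=[CH:4]/Cc1ncco1)=[O:8]`. Here C6-S2 forms, C4-H8 forms and O8-H8 breaks. In this product, C6 holds sulfur and its own hydrogen, and C4 holds the former H8 and the methylene group.

The other way is drawn as `c1coc(C[C:4]#[CH:6])n1.C[S:2][OH:8]>>C[S@@:2]([C:4](Cc1ncco1)=[CH2:6])=[O:8]`. Here C4-S2 forms, C6-H8 forms and O8-H8 breaks. In this product, C4 holds both sulfur and the methylene group, and C6 is a methylene end with two hydrogens.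

Each way makes two bonds and breaks one. The triple bond between C4 and C6 is a double bond in both drawn products, and O8 stays on sulfur in both, with S2-O8 going from a single to a double bond. The whole fork comes down to one choice: which alkyne carbon takes sulfur, and which takes H8.

In the comparison of bonds and atoms below, the charges are IAO charges and the bond orders are of Wiberg's kind, in the IAO basis, at B3LYP-D3(BJ)/def2-SVP. Three questions are open. How far have the changing bonds come at each transition state? How high is each barrier? What differs between the two transition states?

Take sulfur on C6. The optimised structure has C4-H8 at 1.48 Å and C6-S2 at 2.33 Å and O8-H8 at 1.14 Å at the transition state of the sulfur at less substituted carbon path. How do the new bond to sulfur and the departing bond to oxygen stand to each other on this route? At the transition state of the sulfur at less substituted carbon path, C6-S2 is further along than O8-H8.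

Now take sulfur on C4, where H8 travels to the terminal carbon. The optimised structure has C6-H8 at 1.47 Å and C4-S2 at 2.36 Å and O8-H8 at 1.14 Å at the transition state of the sulfur at more substituted carbon path. On this route the question is how the hydrogen stands between its old partner and its new one. At the transition state of the sulfur at more substituted carbon path, O8-H8 and C6-H8 are about equally far along. And where do the two saddle points lie on their paths as a whole? The transition state is early in both paths.

How high, then, are the two barriers? Unless something else is named, an energy here is an electronic energy at ωB97M-V/def2-TZVP on geometries from B3LYP-D3(BJ)/def2-SVP in the gas phase and a barrier is counted from the separated molecules. In the calculation, going from the sulfur at more substituted carbon path to the sulfur at less substituted carbon path raises the barrier in electronic energy above the separated molecules at ωB97M-V/def2-TZVP//B3LYP-D3(BJ)/def2-SVP in the gas phase by 4.6 kcal/mol, from 10.2 kcal/mol to 14.8 kcal/mol. Of the two routes, the sulfur at more substituted carbon path is favoured over the sulfur at less substituted carbon path, of the paths computed.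

What about the two products, set against the starting molecules? The reaction energy in electronic energy between the separate, relaxed molecules of the two sides at ωB97M-V/def2-TZVP//B3LYP-D3(BJ)/def2-SVP in the gas phase on the sulfur at more substituted carbon path, -32.8 kcal/mol, and that on the sulfur at less substituted carbon path, -32.2 kcal/mol, are about the same.

What tells the two transition states apart? Several quantities can be set side by side. The two paths are about the same in the O8-H8 distance, the charge on S2, the charge on O8 and the charge on H8, all at the transition state. The two alkyne carbons remain to be looked at. With sulfur on C6, C4 is the carbon receiving H8, and the computed structure carries a charge of -0.17 e on C4 at the transition state of the sulfur at less substituted carbon path and a charge of -0.21 e on C6. With sulfur on C4, the roles of the two carbons are swapped, and the computed structure carries a charge of -0.35 e on C6 at the transition state of the sulfur at more substituted carbon path and a charge of -0.03 e on C4.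

One other pair of barriers stands beside those already given. The barrier in electronic energy above the separated molecules at B3LYP-D3(BJ)/def2-SVP in the gas phase on the sulfur at less substituted carbon path, 8.6 kcal/mol, is higher than that on the sulfur at more substituted carbon path, 3.9 kcal/mol.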